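Student: Which bonds change in `[CH:1]#[N+:4][NH-:9].C[C:6](C#N)=[CH2:3]>>C[C@@:6]1(C#N)[NH:9][N:4]=[CH:1][CH2:3]1`, and what margin do I keep for a further step of this class?

Tutor: C1-C3 and N9-C6 have to be made, and no pair of bonded atoms comes apart. As drawn, from left to right, this step is a 1,3-dipolar cycloaddition of a nitrile imine to an alkene. In the nitrile imine, C1 bears one hydrogen and is triple-bonded to N4, which carries the positive formal charge. N9, bonded to N4, bears one hydrogen and the negative formal charge. The alkene has a methylene end at C3, double-bonded to C6, and C6 bears a methyl group and a cyano group. The product is a neutral five-membered ring of C1, C3, C6, N9 and N4. C1-C3 joins the former nitrile carbon to the methylene end, and N9-C6 joins the nitrogen to the substituted alkene carbon. C1-N4 drops to a double bond, and C3-C6 drops to a single bond. C6 is a stereocentre in the drawn product.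

All energies are electronic energies in the gas phase; both levels are run on one set of geometries, from B3LYP-D3(BJ)/def2-SVP; each reaction energy is taken between the separate, relaxed molecules of the two sides. At B3LYP-D3(BJ)/def2-SVP this step's reaction energy is -59.4 kcal/mol; at B3LYP-D3(BJ)/def2-TZVP it is -53.6 kcal/mol; that is a shift of +5.8 kcal/mol. Within the class, over 323 counted steps, the median shift is +6.8 kcal/mol and eight of ten fall between +5.8 kcal/mol and +9.1 kcal/mol; among those counted, this step lies at the lower end of that span. For a further step of this class, the estimate of the reaction energy at B3LYP-D3(BJ)/def2-TZVP is the value at B3LYP-D3(BJ)/def2-SVP plus 6.8 kcal/mol, with a margin of 2.3 kcal/mol, as far as that span reaches from the median; it is the shift's spread that the margin measures: how near either level comes to the true value is another matter. On this step: -59.4 kcal/mol plus 6.8 kcal/mol gives -52.6 kcal/mol; the calculation at B3LYP-D3(BJ)/def2-TZVP has -53.6 kcal/mol; the two values lie 1.0 kcal/mol apart, inside the margin. This step's reaction energy is better taken from ωB97M-V/def2-TZVP, which on the same geometries gives -65.7 kcal/mol.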